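For the step `C/[N:6]=[C:8](\C)[CH-:2][N+:3]#[C:4]C1CC1>>C[n:6]1[c:8](C)[cH:2][n:3][c:4]1C1CC1`, what is the barrier, and from which kind of energy and which zero is it quoted?

C4-N6 is the one bond to be made, and no bond is drawn as broken. In the reactant C4 carries the cyclopropyl group and is joined to N3 by a triple bond. N6 carries a methyl group and is joined to C8 by a double bond. C2 bears the formal negative charge and N3 the formal positive charge. The new bond links the two ends of the chain N6, C8, C2, N3, C4. C2-C8 gains double-bond character, while N3-C4 drops to a double bond and N6-C8 to a single bond in the product's Kekulé form. The product is drawn with a five-membered ring and with neither formal charge. As drawn, from left to right, this step is a ring closure of a C-imidoyl nitrile ylide to an imidazole.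

How high is the saddle point between these two structures? How far does that number move from one kind of energy to the next? And from which minimum of the reactant is it counted?

A number needs a convention to stand on. Unless something else is named, an energy here is an electronic energy at ωB97M-V/def2-TZVP on geometries from B3LYP-D3(BJ)/def2-SVP in the gas phase, and a barrier is counted from the reactant at its lowest located minimum. In these terms the ring closure has a barrier of 1.4 kcal/mol in electronic energy above the reactant at its lowest located minimum at ωB97M-V/def2-TZVP//B3LYP-D3(BJ)/def2-SVP in the gas phase.

Zero-point energy is the next term to bring in, and with it the step has a barrier of 1.1 kcal/mol in electronic energy with zero-point energy above the reactant at its lowest located minimum at ωB97M-V/def2-TZVP//B3LYP-D3(BJ)/def2-SVP in the gas phase. Passing on to enthalpy, the calculation arrives at a barrier of 0.6 kcal/mol in enthalpy above the reactant at its lowest located minimum at ωB97M-V/def2-TZVP//B3LYP-D3(BJ)/def2-SVP in the gas phase. Harmonic free energy comes next, and the step carries a barrier of 1.8 kcal/mol in free energy (harmonic, 1 atm) above the reactant at its lowest located minimum at ωB97M-V/def2-TZVP//B3LYP-D3(BJ)/def2-SVP in the gas phase. The treatment of low modes after Grimme gives each vibration an entropy between that of a harmonic oscillator and that of a free rotor, closer to the rotor the softer the vibration, and it leaves zero-point energy and enthalpy harmonic. With this treatment the step has a barrier of 1.6 kcal/mol in free energy (low modes after Grimme, 1 atm) above the reactant at its lowest located minimum at ωB97M-V/def2-TZVP//B3LYP-D3(BJ)/def2-SVP in the gas phase.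

The standard state is the last term to vary. The harmonic treatment then yields a barrier of 1.8 kcal/mol in free energy (harmonic, 1 M) above the reactant at its lowest located minimum at ωB97M-V/def2-TZVP//B3LYP-D3(BJ)/def2-SVP in the gas phase. The treatment after Grimme yields a barrier of 1.6 kcal/mol in free energy (low modes after Grimme, 1 M) above the reactant at its lowest located minimum at ωB97M-V/def2-TZVP//B3LYP-D3(BJ)/def2-SVP in the gas phase.

The minimum at the reactant end of the path is a starting point of its own. Counted from there, the ring closure has a barrier of 1.3 kcal/mol in electronic energy above the minimum at the reactant end of the path at ωB97M-V/def2-TZVP//B3LYP-D3(BJ)/def2-SVP in the gas phase.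

Where does the step lead? The ring closure has a -65.8 kcal/mol reaction energy in electronic energy between the minima at the two ends of the path at ωB97M-V/def2-TZVP//B3LYP-D3(BJ)/def2-SVP in the gas phase. The calculation also gives a -59.3 kcal/mol reaction energy in electronic energy between the minima at the two ends of the path at B3LYP-D3(BJ)/def2-SVP in the gas phase.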